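On the left of the step stand two molecules, the carbene `[Cl:9][C:7][Cl:5]` and the alkyne `CC(C)(CC#N)[C:4]#[CH:6]`. The carbene has a single carbon, C7, and its only substituents are the two chlorine atoms Cl5 and Cl9. The two ends of the alkyne's triple bond are unlike: C6 is the terminal carbon and carries one hydrogen, whereas C4 is joined to a carbon bearing two methyl groups and a cyanomethyl group. The cyano group is thus separated from C4 by that carbon and by a methylene group. On the right stands one molecule, `CC(C)(CC#N)[C:4]1=[CH:6][C@@:7]1([Cl:9])[Cl:5]`. As drawn, from left to right, this step is an addition of a singlet carbene to an alkyne (a cyclopropene forms).

The product side has two new bonds, C7-C6 and C7-C4, and as drawn no bond is gone. The ring of the product is three-membered, and all its members are carbon atoms. The C6-C4 bond is drawn as a triple bond in the alkyne and as a double bond in the ring. On the ring, C7 is the carbon that bears Cl5 and Cl9, and it stands opposite the C6-C4 bond. The dimethyl-substituted carbon of the side chain is attached at C4, one of the two alkene carbons.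

The comparison is of electronic energies in the gas phase; the geometries come from B3LYP-D3(BJ)/def2-SVP and stay the same at both levels; each reaction energy is taken between the separate, relaxed molecules of the two sides. For this step the calculation gives a reaction energy of -67.1 kcal/mol at B3LYP/def2-SVP and of -73.7 kcal/mol at B3LYP-D3(BJ)/def2-SVP; that is a shift of -6.6 kcal/mol. For this class (239 counted steps), the median shift is -4.7 kcal/mol and eight of ten fall between -7.8 kcal/mol and -3.3 kcal/mol; this step is among those counted and lies inside that span. For a further step in this class, the reaction energy at B3LYP-D3(BJ)/def2-SVP is estimated as the one at B3LYP/def2-SVP less 4.7 kcal/mol, with a margin of 3.1 kcal/mol, as far as that span reaches from the median; the margin is on the shift between the two levels alone, not on how accurate either level is. On this step: -67.1 kcal/mol less 4.7 kcal/mol gives -71.8 kcal/mol; at B3LYP-D3(BJ)/def2-SVP the calculation gives -73.7 kcal/mol; the difference, 1.9 kcal/mol, is inside the margin. This step's reaction energy is better taken from ωB97M-V/def2-TZVP, which on the same geometries gives -67.7 kcal/mol.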